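The reactant `c1coc(/[CH:6]=[CH:3]/[O:1][CH2:5][CH:2]=[CH2:9])c1` is an allyl vinyl ether. O1 links the methylene carbon C5 of the allyl group to the vinyl carbon C3, and the other vinyl carbon, C6, carries a furan ring of five atoms. The allyl group runs from C5 through C2 to the terminal methylene carbon C9. In the product `c1coc([C@@H:6]([CH2:9][CH:2]=[CH2:5])[CH:3]=[O:1])c1` the allyl chain stands on C6, which now bears four single bonds, and C3 with O1 has become an aldehyde group. Reading one structure against the other gives the bond changes. C6-C9 forms. O1-C5 breaks. C3-O1 rises to a double bond and so does C5-C2. C6-C3 drops to a single bond, and C2-C9 drops to a single bond as well. At the transition state the reacting atoms form a ring of six atoms, in the boat shape.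

From the structures alone a forecaster worked out what the path should look like. The forecaster reasoned that the furan ring is conjugated with the vinyl double bond and that part of this conjugation would have to be given up as C6 turns tetrahedral, which should add to the barrier. The forecaster thought that the boat shape would cost something beyond the chair, through eclipsing between the two three-atom fragments and through poorer overlap. On the sequence, the forecaster argued that the carbon-oxygen bond should be the weaker one and that its cleavage would release an oxygen lone pair toward the coming carbonyl group. Cleavage of O1-C5 was therefore expected to run before the closing of C6-C9, and the furan ring on C6 was expected to hold the new bond back further. The forecaster judged that the strong carbonyl bond would give a large driving force, but that the amount of bond reorganisation should still put the transition state in a central position. The path was expected to cross one transition state in a single stage, with no shelf on the way.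

Two conventions are needed to follow the path: the bond orders are of Wiberg's kind, in the IAO basis and the charges are IAO charges, and energies are given in electronic energy at B3LYP-D3(BJ)/def2-SVP in the gas phase, unless something else is named, and a barrier is counted from the minimum at the reactant end of the path. The place to look on the reactant side of the summit is the pair of bonds that link the two fragments: at 25% of the stretch of the path in which the bonds change the electronic energy at B3LYP-D3(BJ)/def2-SVP in the gas phase is 27.9 kcal/mol above the minimum at the reactant end of the path, with C6-C9 at 2.62 Å (bond order 0.12), O1-C5 at 1.86 Å (0.54). The height of the summit comes next; the calculation finds a barrier in electronic energy above the minimum at the reactant end of the path at B3LYP-D3(BJ)/def2-SVP in the gas phase that comes to 29.6 kcal/mol, and a single-point energy on the same geometry gives a barrier in electronic energy above the minimum at the reactant end of the path at ωB97M-V/def2-TZVP//B3LYP-D3(BJ)/def2-SVP in the gas phase that comes to 36.6 kcal/mol. Regarding this height, the blind forecast of 32.0 kcal/mol for the barrier in electronic energy above the minimum at the reactant end of the path at B3LYP-D3(BJ)/def2-SVP in the gas phase lies 2.4 kcal/mol over the calculated value. As to where the summit lies, the transition state comes at 38% of the stretch of the path in which the bonds change, and the blind forecast that the transition state would be central holds: judged by how far the bond changes have come, the transition state is central. Beyond the summit the same two contacts are the ones to watch: at 49% of the stretch of the path in which the bonds change the electronic energy at B3LYP-D3(BJ)/def2-SVP in the gas phase is 28.5 kcal/mol above the minimum at the reactant end of the path, with C6-C9 at 2.39 Å (bond order 0.35), O1-C5 at 2.19 Å (0.20). Turning to the sequence of the two bonds: the blind forecast that O1-C5 would change before C6-C9 along the path holds: along the path C6-C9 lags behind O1-C5. The forecast that the path would run in one stage holds: along the path the bonds change in one stage.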